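Bonds to make and break in `C(F)(F)(F)c1[c:5](c(CCC)cc(c1)C(=O)N1CC=CC1)[O-:6].[CH3:1][Cl:8]>>CCCc1cc(cc(C(F)(F)F)[c:5]1[O:6][CH3:1])C(N1CC=CC1)=O.[Cl-:8]`: O6-C1 forms, C1-Cl8 breaks. As drawn, the step is a halide displacement at carbon by an aryloxide. The substrate has the formal negative charge on O6, which is bonded to the ring carbon C5; the two ring neighbours of C5 bear the propyl group and the trifluoromethyl group. The amide group stands opposite C5 on the ring, and its nitrogen closes a five-membered ring with one carbon-carbon double bond. In the product O6 carries the methyl carbon C1, and Cl8 stands alone as chloride with the negative charge.

One saddle point can carry several barrier numbers, all correct, and I want them straight. How high is it in bare electronic energy? What does the number become in free energy? And what zero is the count made from?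

Both geometries and energies were obtained with OrbMol v2 (a neural network potential). Convention for these notes: barriers start from the isolated molecules, in gas-phase electronic energy, unless noted. The saddle point carries a 12.5 kcal/mol barrier above the separated molecules, in electronic energy. The path started from one initial conformer.

The free energy here treats low modes after Grimme: each vibration's entropy lies between that of a harmonic oscillator and that of a free rotor, the softer the vibration the closer to the rotor, while zero-point energy and enthalpy stay harmonic. In free energy the saddle point carries a 24.3 kcal/mol barrier above the isolated molecules, in free energy (298 K and 1 atm, low modes after Grimme). Free energy instead of electronic energy raises the barrier from the separate molecules by 11.8 kcal/mol.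

Now the zero. Which other one is there? The substrate and the chloromethane can also be taken as a pair held together at the reactant side. The saddle point then shows a 21.2 kcal/mol barrier above the complex of both partners, in electronic energy. Counting from the complex of both partners instead of the isolated molecules adds 8.7 kcal/mol to the electronic barrier. Turning to free energy once more, the saddle point shows a 22.6 kcal/mol barrier above the complex of both partners, in free energy. The potential aims to copy ωB97M-V with def2-TZVPD.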